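What happens to the bonds in this step, and what should I make of its numbers?

Start with the groups on and next to the reacting atoms in the drawing: `N#Cc1cccc([C@:3]23O[C@H:7]([CH:8]=[CH:4]2)[C:2](C(F)(F)F)=[C:5]3C(F)(F)F)c1>>N#Cc1cccc(-[c:3]2o[cH:7][c:2](C(F)(F)F)[c:5]2C(F)(F)F)c1.[CH:4]#[CH:8]`. C3 is a bridgehead carbon that carries a phenyl ring with a cyano group in the meta position, and C7, the other bridgehead, carries one hydrogen. Next to them, C5 and C2 each carry a trifluoromethyl group, while C4 and C8 carry one hydrogen apiece.

As drawn, from left to right, this step is a retro-Diels-Alder loss of an alkyne from a 7-oxanorbornadiene to a furan.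

The left side is one molecule, a bicycle in which an oxygen atom bridges C3 and C7. Two carbon links join those same bridgeheads: C4 and C8 make up one, with the double bond C8-C4, and C5 and C2 make up the other, with the double bond C5-C2. The right side holds two molecules. One is the furan, a five-membered ring with one oxygen atom. Its ring runs from the oxygen through C3, C5, C2 and C7. The other is the alkyne, made of C4 and C8 with their hydrogens.

Two bonds break: C3-C4 and C7-C8. No new bond joins a pair of atoms that is unbonded on the left; what is new on the product side lies in bonds already present. C3-C5 and C2-C7, both single on the left, each rise to a double bond in the furan as drawn, and C5-C2 drops to a single bond. C8-C4 is the triple bond of the alkyne.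

Both levels are run on one set of geometries, from B3LYP-D3(BJ)/def2-SVP; the energies are electronic, in the gas phase; reaction energies are differences between the separate, relaxed molecules of the two sides. For this step the calculation gives a reaction energy of 5.2 kcal/mol at B3LYP/def2-SVP and of 12.5 kcal/mol at B3LYP-D3(BJ)/def2-SVP: a shift of +7.3 kcal/mol. For this class (242 counted steps), the median shift is +7.0 kcal/mol and eight of ten fall between +5.5 kcal/mol and +10.2 kcal/mol; among those counted, this step lies inside that span. Given a further step of the class, add 7.0 kcal/mol to its reaction energy at B3LYP/def2-SVP to estimate the one at B3LYP-D3(BJ)/def2-SVP, allowing 3.2 kcal/mol (how far the span above reaches from its median); the margin is on the shift between the two levels alone, not on how accurate either level is. This step by the rule: 5.2 kcal/mol plus 7.0 kcal/mol comes to 12.2 kcal/mol; at B3LYP-D3(BJ)/def2-SVP the calculation gives 12.5 kcal/mol, a gap of 0.3 kcal/mol, inside the margin.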